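`c1ccc([C:7](/[CH:8]=[CH:3]\[CH:9]=[CH2:5])=[CH2:6])nc1>>c1ccc([C:7]2=[CH:8][CH:3]=[CH:9][CH2:5][CH2:6]2)nc1`

`c1ccc(O[C:7](/[CH:8]=[CH:3]\[CH:9]=[CH2:5])=[CH2:6])cc1>>c1ccc(O[C:7]2=[CH:8][CH:3]=[CH:9][CH2:5][CH2:6]2)cc1`

Taken from left to right as drawn, the one reaction is a 6 pi electrocyclic ring closure and so is the other.

The 2-pyridyl member carries a 2-pyridyl group on C7, the phenoxy member carries a phenoxy group there, and that is the one change between the two structures. On the left-hand side of each reaction stands an open carbon chain, running C6, C7, C8, C3, C9, C5, with three double bonds: C7-C6, C3-C8 and C5-C9. On the right-hand side the same six carbons make up a six-membered ring that holds two double bonds. In both reactions, the right-hand side has one new bond that the left-hand side lacks: C5-C6 forms, joining the two ends of the chain. Each of C7-C6, C3-C8 and C5-C9 drops to a single bond. Each of C8-C7 and C9-C3 rises to a double bond. The changed group stands directly on C7 on both sides, so it sits on an atom whose bonds change. On the right-hand side C7 is a ring atom, bonded to C6 and C8. The group's atom bonded to C7 is a ring carbon next to the ring nitrogen in the 2-pyridyl member, and in the phenoxy member it is an oxygen that carries the phenyl ring.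

A difference of 1.0 kcal/mol or less is too close to call; above that, the lower reaction energy is the more negative or less positive one; the four numbers rest on the structures optimised at B3LYP-D3(BJ)/def2-SVP; the four reaction energies are electronic energies, computed for the gas phase; a reaction energy is, for both members, the difference between the reactant and the product, each at its lowest located minimum, left-hand side subtracted from right-hand side.

Taken at M06-2X/def2-TZVP, the reaction energy is -22.7 kcal/mol in the 2-pyridyl member's case and -20.2 kcal/mol in the phenoxy member's: a difference of 2.5 kcal/mol, and the 2-pyridyl member lies lower.

At ωB97M-V/def2-TZVP, -23.8 kcal/mol is computed as the reaction energy of the 2-pyridyl member, -21.7 kcal/mol as that of the phenoxy member; the 2-pyridyl member's reaction energy is the lower of the two, by 2.1 kcal/mol.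

On paper, the phenoxy member's reaction forwards and the 2-pyridyl member's backwards add up to an exchange, whose energy is the phenoxy member's reaction energy less the 2-pyridyl member's.

The step from M06-2X/def2-TZVP to ωB97M-V/def2-TZVP changes the reaction energy of the 2-pyridyl member by -1.1 kcal/mol and that of the phenoxy member by -1.5 kcal/mol: the difference goes from +2.5 kcal/mol to +2.1 kcal/mol, a change of 0.4 kcal/mol.

In this class, where 108 pairs of 88 reactions are counted, the median shift of a reaction energy is 1.6 kcal/mol in size, the median change of a difference 0.3 kcal/mol; eight in ten differences change by 0.5 kcal/mol or less; of 57 pairs with a lower member at M06-2X/def2-TZVP, that member is still the lower at ωB97M-V/def2-TZVP in 46, the other one in none, and the call is too close in 11; this pair is part of that count.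

For a pair of the class that was not counted, carry the difference at M06-2X/def2-TZVP over unchanged; eight times out of ten the difference at ωB97M-V/def2-TZVP lies within 0.5 kcal/mol of that; the ranking is kept in 46 of 57 ranked pairs; the 0.3 kcal/mol of a difference compares with 1.6 kcal/mol for a reaction energy on its own: at least double; what is measured is the change of level, not the error of either level.

Carried over unchanged, this pair's difference would be off by 0.4 kcal/mol, within the 0.5 kcal/mol allowed; the 2-pyridyl member stays the lower member, at M06-2X/def2-TZVP and at ωB97M-V/def2-TZVP.

How often such an estimate holds was counted on some computed cases of the class; for further cases it may hold less often.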